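What could the forecaster see, and what stayed hidden from it? It saw the structures and the bonds that change, and it saw no number of the calculation. The step on the page runs `CC(C)[C:3]1=[CH:5][C@@H:2](C)[S:8](=O)(=O)[CH2:9]1>>CC(C)[C:3](/[CH:5]=[CH:2]\C)=[CH2:9].O=[S:8]=O`. As drawn, from left to right, this step is a cheletropic loss of sulfur dioxide from a 3-sulfolene to a diene.

What can be read off the drawing? The reactant is a ring of five atoms. S8 is bonded to C2 and C9 and bears two oxygens. C2 carries a methyl group, C9 is an unsubstituted methylene, and C3 carries the isopropyl group and is double bonded to C5. On the way to the products, C2-S8 and C9-S8 break. C2-C5 rises to a double bond, C3-C9 rises to a double bond, and C5-C3 drops to a single bond.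

The forecaster reasoned that C2-S8 and C9-S8 would be unequal. It reasoned that the methyl group on C2 would stabilise developing radical or partial positive character there, and that the bond to the more substituted carbon should be weaker and longer. Both bonds were expected to be stretched but unbroken at the transition state, with the one on the substituted side the longer. The forecaster judged that the transition state would be central, roughly midway along the path. For the barrier the forecaster reasoned that the step should need only moderate heating, and that the extra alkyl groups should trim the height relative to the unsubstituted parent.

What has to be known first is where the two carbon-sulfur bonds start. The optimised reactant has C2-S8 measuring 1.86 Å at the reactant end of the path and C9-S8 measuring 1.83 Å. How much have they stretched at the saddle point? That structure, with a single imaginary frequency of 332i cm-1, has C2-S8 measuring 2.46 Å at the transition state. The forecast of 2.42 Å for C2-S8 came out 0.04 Å too short, which counts as a hit. On the methylene side the calculation has C9-S8 measuring 2.23 Å. The forecast of 2.30 Å for C9-S8 came out 0.07 Å too long, which counts as a hit.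

Lengths give positions of atoms; how much bonding remains is a separate question. The bond orders are of Wiberg's kind, in the IAO basis and the charges are IAO charges, at B3LYP-D3(BJ)/def2-SVP. The saddle point has a C2-S8 bond order of 0.27 at the transition state and a C9-S8 bond order of 0.39. In the carbon chain it has a C2-C5 bond order of 1.40, a C3-C9 bond order of 1.33 and a C5-C3 bond order of 1.46. How much of each change has happened at that point? C2-S8 has covered 63% of the way to its product bond order, and C9-S8 has covered 51% of the way to its product bond order. On average the two breaking bonds stand at 57% of their change in bond order. And the motion that carries the structure over the saddle point? C2-S8 makes up 43% of the stretching of the two breaking bonds in the imaginary mode, and C9-S8 makes up 57% of the stretching of the two breaking bonds in the imaginary mode. The blind forecast that the transition state would be central holds: this is a central transition state. Along the path the bonds change in one stage.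

Sulfur is the atom that both breaking bonds share, so its charge is worth asking about. The calculation puts 1.90 e on S8 at the reactant end of the path and 1.48 e on S8 at the transition state.

That leaves the energies, and a sceptic wants their terms fixed beforehand. Unless something else is named, an energy here is an electronic energy with zero-point energy at ωB97M-V/def2-TZVP on geometries from B3LYP-D3(BJ)/def2-SVP in the gas phase, and a barrier is counted from the minimum at the reactant end of the path. The overall balance of the step comes as a reaction energy of 15.0 kcal/mol in electronic energy with zero-point energy between the minima at the two ends of the path at ωB97M-V/def2-TZVP//B3LYP-D3(BJ)/def2-SVP in the gas phase. Do the surroundings matter? Going from the gas phase to the SMD (solvation model based on density) continuum model of acetonitrile at B3LYP-D3(BJ)/def2-SVP, in electronic energy, raises the barrier, counted from the reactant at its lowest located minimum, by 1.4 kcal/mol. For the other medium, going from the gas phase to the SMD (solvation model based on density) continuum model of toluene at B3LYP-D3(BJ)/def2-SVP, in electronic energy, moves the barrier, counted from the reactant at its lowest located minimum, by 0.9 kcal/mol, which counts as about the same.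

How high is the barrier itself, and how much hangs on the method? In the calculation, keeping the structures of the saddle point and of the minima on both sides as B3LYP-D3(BJ)/def2-SVP gave them, the barrier in electronic energy with zero-point energy above the minimum at the reactant end of the path in the gas phase is 21.1 kcal/mol at B3LYP-D3(BJ)/def2-SVP, 27.1 kcal/mol at B3LYP-D3(BJ)/def2-TZVP, 34.4 kcal/mol at M06-2X/def2-TZVP, 30.6 kcal/mol at ωB97X-D/def2-SVP and 36.6 kcal/mol at ωB97M-V/def2-TZVP. The blind forecast of 32.0 kcal/mol for the barrier in electronic energy with zero-point energy above the minimum at the reactant end of the path at ωB97M-V/def2-TZVP//B3LYP-D3(BJ)/def2-SVP in the gas phase came out 4.6 kcal/mol too low.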